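Study notes on a pair of rearrangements. Reading the drawn structures: `[CH2:3]=[CH:5][O:2][C@@H:8]([CH:4]=[CH2:1])c1ccncc1` and `[CH2:3]=[CH:5][O:2][C@H:8]([CH:4]=[CH2:1])OC(C)C` share one frame. O2 carries a vinyl group made of C5 and C3. C8 is bonded to O2 and to a second vinyl group made of C4 and C1. The group that varies sits on C8: 4-pyridyl in one member, isopropoxy in the other.

Now the bonds. O2-C8 breaks and C3-C1 forms. C8-C4 rises to a double bond, and C5-O2 rises to a double bond. C3-C5 drops to a single bond, and C4-C1 drops to a single bond. The products are `[O:2]=[CH:5][CH2:3][CH2:1]/[CH:4]=[CH:8]\c1ccncc1` and `CC(C)O/[CH:8]=[CH:4]\[CH2:1][CH2:3][CH:5]=[O:2]`, and in both members the reacting atoms form a chair ring of six atoms. The change stands right on a reacting atom: C8 gives up O2 and ends as an alkene carbon.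

From the structures alone, the forecaster reasoned that C8 would become partly cationic as its bond to O2 stretched. It reasoned that the isopropoxy oxygen would feed electron density into that lengthening bond and would stabilise the carbon. The forecaster thought that the 4-pyridyl group would also help by conjugating with the new double bond. It argued that the ring nitrogen would leave the ring electron-poor and weaken that help. The forecaster expected the isopropoxy member to have the lower barrier, and it guessed a size for the gap too.

Barriers are counted from the reactant at its lowest located minimum; unless something else is named they are given in electronic energy, in the gas phase, at ωB97M-V/def2-TZVP//B3LYP-D3(BJ)/def2-SVP. On the ordering of the pair, the blind forecast that the isopropoxy member would have the lower barrier holds: the barrier in electronic energy above the reactant at its lowest located minimum at ωB97M-V/def2-TZVP//B3LYP-D3(BJ)/def2-SVP in the gas phase for the isopropoxy member, 29.7 kcal/mol, is lower than that for the 4-pyridyl member, 32.1 kcal/mol. As for the size of the difference, the blind forecast of 3.0 kcal/mol for the gap by which the isopropoxy member would lie below the other, both barriers taken in electronic energy above the reactant at its lowest located minimum at ωB97M-V/def2-TZVP//B3LYP-D3(BJ)/def2-SVP in the gas phase, came out 0.6 kcal/mol too large, which counts as a hit. Across the pair, the barrier in electronic energy above the reactant at its lowest located minimum at ωB97M-V/def2-TZVP//B3LYP-D3(BJ)/def2-SVP in the gas phase of the isopropoxy member lies 2.4 kcal/mol below that of the 4-pyridyl member.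

Next, the two transition states. By bond order is meant the Wiberg bond order in the IAO basis, by charge the IAO charge, at B3LYP-D3(BJ)/def2-SVP. The transition state is central in both members. Which bond to ask about? The one on the changed carbon, O2-C8. The share of its change in bond order that O2-C8 has made at the transition state of the 4-pyridyl member, 56%, is smaller than that at the transition state of the isopropoxy member, 63%. Set against the new carbon-carbon bond, O2-C8 is further along than C3-C1 at the transition state of the 4-pyridyl member, and at the transition state of the isopropoxy member, O2-C8 is further along than C3-C1. Then the other end of the ring, where C3 meets C1: the two members are about the same in the share of its change in bond order that C3-C1 has made and the charge on C1, all at the transition state.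

Now the charge at the varied carbon: the charge on C8 at the transition state of the 4-pyridyl member, 0.01 e, is more negative than that at the transition state of the isopropoxy member, 0.20 e. On the vinyl end, the charge on C3 at the transition state of the isopropoxy member, -0.34 e, is more negative than that at the transition state of the 4-pyridyl member, -0.31 e. Where each step ends: the reaction energy in electronic energy between the separate, relaxed molecules of the two sides at ωB97M-V/def2-TZVP//B3LYP-D3(BJ)/def2-SVP in the gas phase for the 4-pyridyl member, -18.0 kcal/mol, is lower than that for the isopropoxy member, -15.2 kcal/mol. A second look at the two barriers: the barrier in electronic energy above the reactant at its lowest located minimum at B3LYP-D3(BJ)/def2-SVP in the gas phase for the isopropoxy member, 23.1 kcal/mol, is lower than that for the 4-pyridyl member, 25.8 kcal/mol.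

Back to the oxygen on the breaking bond: the charge on O2 at the transition state of the isopropoxy member, -0.48 e, is more negative than that at the transition state of the 4-pyridyl member, -0.43 e. Does the charge on O2 go along with the barrier here?

In this pair the lower barrier in electronic energy above the reactant at its lowest located minimum at ωB97M-V/def2-TZVP//B3LYP-D3(BJ)/def2-SVP in the gas phase goes with the more negative charge on O2 at the transition state.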